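Look first at what is drawn. In both reactions the same enol, `C=CO`, meets a carbonyl partner, and a ring of four atoms closes. Here is the hydroxy member in full: `C[C:1](O)=[O:6].O[CH:8]=[CH2:9]>>C[C:1]1(O)[O:6][CH2:9][CH:8]1O`. The amino member is `O[CH:8]=[CH2:9].C[C:1](N)=[O:6]>>C[C@:1]1(N)[O:6][CH2:9][C@@H:8]1O`. Which bonds change? C1-C8 forms and O6-C9 forms, while C8-C9 drops to a single bond and C1-O6 drops to a single bond. Where does the one change sit? Directly on C1, an atom that gains a bond. C1 carries a methyl group in both members, and beside it a hydroxy group in `CC(=O)O` or an amino group in `CC(N)=O`. C8, the other end of the new carbon-carbon bond, carries the hydroxy group of the enol in both.

What would you say before seeing any number? The forecaster reasoned that both groups on C1 feed lone-pair density into the carbonyl group of the reactant. It thought that the nitrogen lone pair does this more strongly than the oxygen one, so that the amino reactant should be the more stabilised. The forecaster argued that this delocalisation would be given up at the transition state, where C1 becomes pyramidal, and that the amino member should pay more for it. It also reasoned that the amino group would make C1 a poorer electrophile toward C8. The hydroxy member was therefore expected to have the lower barrier, by a moderate margin.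

Now you need energies, and a convention for them: unless something else is named, an energy here is an electronic energy at B3LYP-D3/TZVP in the gas phase, and a barrier is counted from the separate reactants, each as the data set optimised it on its own. The energies are the RGD1 data set's own, at B3LYP-D3/TZVP; the set assigned each saddle point to its reaction with a trained classifier and reports no path followed from any of them at a DFT level; bond orders and charges are ours, at B3LYP-D3(BJ)/def2-SVP on the data set's geometries. On which member stands where: the blind forecast that the hydroxy member would have the lower barrier holds: the barrier in electronic energy at B3LYP-D3/TZVP in the gas phase (above the separate reactants, each as the data set optimised it on its own) for the amino member, 70.4 kcal/mol, is higher than that for the hydroxy member, 64.8 kcal/mol. For the step from one member to the other, the calculation gives that the barrier in electronic energy at B3LYP-D3/TZVP in the gas phase (above the separate reactants, each as the data set optimised it on its own) of the hydroxy member lies 5.6 kcal/mol below that of the amino member. On the size of that gap: the blind forecast of 3.0 kcal/mol for the gap by which the hydroxy member would lie below the other, both barriers taken in electronic energy at B3LYP-D3/TZVP in the gas phase (above the separate reactants, each as the data set optimised it on its own), came out 2.6 kcal/mol too small.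

Turn to the two transition states, and set them side by side yourself. One note on terms: charges are IAO charges and bond orders are Wiberg bond orders in the IAO basis, at B3LYP-D3(BJ)/def2-SVP on the data set's geometries. The group that was changed stands on C1. The bond to ask about next is C1-C8. The calculation finds that the share of its change in bond order that C1-C8 has made at the transition state of the hydroxy member, 45%, is larger than that at the transition state of the amino member, 39%. And the other new bond, O6-C9? There the share of its change in bond order that O6-C9 has made at the transition state of the hydroxy member, 37%, is smaller than that at the transition state of the amino member, 43%. As for the position of the saddle point, the transition state is central in both members.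

What charge sits on the reacting atoms? On the substituted carbon, the charge on C1 at the transition state of the hydroxy member, 0.52 e, is more positive than that at the transition state of the amino member, 0.44 e. On two of the others, the two members are about the same in the charge on C9 and the charge on O6, all at the transition state. Its bonding partner differs: the charge on C8 at the transition state of the amino member, -0.11 e, is more negative than that at the transition state of the hydroxy member, -0.06 e. For the two sides of each reaction the calculation gives that the reaction energy in electronic energy at B3LYP-D3/TZVP in the gas phase (between the molecules of the two sides, each as the data set optimised it on its own) for the hydroxy member, 10.6 kcal/mol, is lower than that for the amino member, 15.1 kcal/mol.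

Does the charge on C8 go along with the barrier in this pair? In this pair the lower barrier in electronic energy at B3LYP-D3/TZVP in the gas phase goes with the less negative charge on C8 at the transition state.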